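What did the forecaster have in front of it, and what was withheld? It had two drawn molecules, the two bonds that change, the method and the medium. It had no energy, no length and no charge from any calculation. The drawn reaction is `c1cc[n:1]cc1.C#C[CH2:2][Br:9]>>C#C[CH2:2][n+:1]1ccccc1.[Br-:9]`. To fix the names, partner A is `c1cc[n:1]cc1`, which bears N1, and partner B is `C#C[CH2:2][Br:9]`, which bears C2 and Br9. N1 is a ring nitrogen with no hydrogen on it. C2 is a methylene carbon that carries Br9 on one side and a terminal alkyne on the other. Both reactants are drawn neutral, and the products are drawn as a cation and an anion. N1-C2 forms. C2-Br9 breaks.

How would one get from that to a barrier? The forecaster reasoned that the ring nitrogen is a fair neutral nucleophile and no exceptional one. It reasoned that the alkyne next to C2 could spread out the partial charge at the reacting carbon, and that the leaving group should depart readily. On the height of the climb, the forecaster concluded that the barrier should be moderate. For the geometry, the forecaster pictured the breaking bond as stretched beyond its normal length, and it thought that the forming bond would still be long against the final single bond. The forecaster argued that a neutral nucleophile giving charged products should make and break bonds in balance, so it expected a central transition state.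

What has to be known before any of this is weighed? To begin with, whether there is one saddle point to speak of. In the calculation the path has a single stage, and the saddle point has a single imaginary frequency of 389i cm-1.

Where does nitrogen stand there? The optimised structure has N1-C2 measuring 2.24 Å at the transition state, and the path closes with N1-C2 measuring 1.49 Å at the product end of the path. On that distance, the blind forecast of 2.10 Å for N1-C2 at the transition state is 0.14 Å shorter than the calculated value and counts as a hit.

And the bromine? The path starts with C2-Br9 measuring 2.01 Å at the reactant end of the path, and the saddle point shows C2-Br9 measuring 2.49 Å at the transition state. The forecast of 2.42 Å for C2-Br9 is 0.07 Å shorter than the calculated value and counts as a hit.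

A length alone does not say how much bonding is present, and that calls for a definition: the bond orders are of Wiberg's kind, in the IAO basis and the charges are IAO charges, at B3LYP-D3(BJ)/ma-def2-SVP (no p functions on hydrogen). The saddle point then has N1-C2 with a bond order of 0.27 at the transition state and C2-Br9 with a bond order of 0.46. How much charge has crossed between the molecules? By the computed charges, partner A has given up 0.26 e of charge at the transition state. Where does it show up? The leaving atom is a place to look: the calculation has Br9 with a charge of -0.12 e at the reactant end of the path and Br9 with a charge of -0.58 e at the transition state.

How far along is the change as a whole? Counted in bond order, N1-C2 has made 29% of its change in bond order, and C2-Br9 has made 51% of its change in bond order. Bond breaking thus runs ahead of bond making, whereas the forecaster had expected the two to be in balance. As a single figure, on average the two forming and breaking bonds stand at 40% of their change in bond order. As to the place of the saddle point on the path, the blind forecast that the transition state would be central does not hold: the saddle point is early.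

That leaves the energies, and a figure in energy means nothing until its convention is fixed: barriers are counted from the separated molecules; the geometries were optimised in that medium too; unless something else is named they are given in electronic energy, in a conductor-like polarizable continuum model of acetonitrile, at ωB97M-V/def2-TZVP//B3LYP-D3(BJ)/ma-def2-SVP (no p functions on hydrogen). What does the whole step yield? The computed answer is a -15.7 kcal/mol reaction energy in electronic energy between the separate, relaxed molecules of the two sides at ωB97M-V/def2-TZVP//B3LYP-D3(BJ)/ma-def2-SVP (no p functions on hydrogen) in a conductor-like polarizable continuum model of acetonitrile. How high is the climb? The saddle point stands for a barrier of 15.6 kcal/mol in electronic energy above the separated molecules at ωB97M-V/def2-TZVP//B3LYP-D3(BJ)/ma-def2-SVP (no p functions on hydrogen) in a conductor-like polarizable continuum model of acetonitrile. Against this value, the blind forecast of 21.0 kcal/mol for the barrier in electronic energy above the separated molecules at ωB97M-V/def2-TZVP//B3LYP-D3(BJ)/ma-def2-SVP (no p functions on hydrogen) in a conductor-like polarizable continuum model of acetonitrile lies 5.4 kcal/mol over the calculated value.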